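How much does the barrier of this tetrazole step depend on the level of theory?

Let us start with the drawing, because the structures come before any energy. The reactant `C[n:2]1[n:8][n:7][c:1](-c2ccccc2C=O)[n:3]1` has a five-membered ring of four nitrogens and one carbon. The methyl group sits on N2. C1 carries a phenyl ring, and that phenyl ring has an aldehyde group on the carbon next to the point of attachment. N3 stands between C1 and N2, and N7 and N8 complete the ring on the other side.

The step as drawn is `C[n:2]1[n:8][n:7][c:1](-c2ccccc2C=O)[n:3]1>>C[N-:2][N+:3]#[C:1]c1ccccc1C=O.[N:8]#[N:7]`. Two bonds break, C1-N7 and N2-N8. The pair N7 and N8 leaves as `N#N`, and the remainder stays behind as `C[N-][N+]#Cc1ccccc1C=O`. The step drawn here, read from left to right, is a loss of dinitrogen from a 2,5-disubstituted tetrazole to a nitrile imine.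

The saddle point and the minima on both sides were optimised at B3LYP-D3(BJ)/def2-SVP, and every other level is a single point on those geometries. So, how high is the saddle point at each level, and how far does each level stand from the geometry's own? Barriers are counted from the reactant at its lowest located minimum; unless something else is named they are given in electronic energy, in the gas phase, at B3LYP-D3(BJ)/def2-SVP. For the geometry's own level, the calculation gives a barrier of 44.3 kcal/mol in electronic energy above the reactant at its lowest located minimum at B3LYP-D3(BJ)/def2-SVP in the gas phase.

With one functional in two basis sets, the single points open on a barrier of 43.5 kcal/mol in electronic energy above the reactant at its lowest located minimum at B3LYP/6-31G(d)//B3LYP-D3(BJ)/def2-SVP in the gas phase. The second basis set brings a barrier of 44.6 kcal/mol in electronic energy above the reactant at its lowest located minimum at B3LYP/def2-SVP//B3LYP-D3(BJ)/def2-SVP in the gas phase. A change to another functional yields a barrier of 53.6 kcal/mol in electronic energy above the reactant at its lowest located minimum at M06-2X/6-31G(d)//B3LYP-D3(BJ)/def2-SVP in the gas phase. The next single point comes to a barrier of 56.2 kcal/mol in electronic energy above the reactant at its lowest located minimum at ωB97X-D/def2-SVP//B3LYP-D3(BJ)/def2-SVP in the gas phase. The series closes on a barrier of 52.4 kcal/mol in electronic energy above the reactant at its lowest located minimum at ωB97M-V/def2-TZVP//B3LYP-D3(BJ)/def2-SVP in the gas phase.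

Now the two ends of the step, with the products apart. The geometry's own level gives a 22.6 kcal/mol reaction energy in electronic energy between the separate, relaxed molecules of the two sides at B3LYP-D3(BJ)/def2-SVP in the gas phase. The single points open on a 19.7 kcal/mol reaction energy in electronic energy between the separate, relaxed molecules of the two sides at B3LYP/6-31G(d)//B3LYP-D3(BJ)/def2-SVP in the gas phase, and beside it stands an 18.8 kcal/mol reaction energy in electronic energy between the separate, relaxed molecules of the two sides at B3LYP/def2-SVP//B3LYP-D3(BJ)/def2-SVP in the gas phase. Next in line are a 27.2 kcal/mol reaction energy in electronic energy between the separate, relaxed molecules of the two sides at M06-2X/6-31G(d)//B3LYP-D3(BJ)/def2-SVP in the gas phase and a 31.5 kcal/mol reaction energy in electronic energy between the separate, relaxed molecules of the two sides at ωB97X-D/def2-SVP//B3LYP-D3(BJ)/def2-SVP in the gas phase. The series closes on a 25.0 kcal/mol reaction energy in electronic energy between the separate, relaxed molecules of the two sides at ωB97M-V/def2-TZVP//B3LYP-D3(BJ)/def2-SVP in the gas phase.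

What, then, is the gap between each level and the geometry's own, for the barrier? Taking the levels in the same order, in electronic energy in the gas phase, the change from B3LYP-D3(BJ)/def2-SVP to B3LYP/6-31G(d)//B3LYP-D3(BJ)/def2-SVP moves the barrier, counted from the reactant at its lowest located minimum, by 0.7 kcal/mol, which counts as about the same. For the dispersion term itself, at B3LYP-D3(BJ)/def2-SVP, in electronic energy, the D3(BJ) dispersion term moves the barrier, counted from the reactant at its lowest located minimum, by 0.3 kcal/mol, which counts as about the same. Turning to the next functional, in electronic energy in the gas phase, the change from B3LYP-D3(BJ)/def2-SVP to M06-2X/6-31G(d)//B3LYP-D3(BJ)/def2-SVP raises the barrier, counted from the reactant at its lowest located minimum, by 9.3 kcal/mol. For the following level, in electronic energy in the gas phase, the change from B3LYP-D3(BJ)/def2-SVP to ωB97X-D/def2-SVP//B3LYP-D3(BJ)/def2-SVP raises the barrier, counted from the reactant at its lowest located minimum, by 12.0 kcal/mol. And for the final one, in electronic energy in the gas phase, the change from B3LYP-D3(BJ)/def2-SVP to ωB97M-V/def2-TZVP//B3LYP-D3(BJ)/def2-SVP raises the barrier, counted from the reactant at its lowest located minimum, by 8.2 kcal/mol.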